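Let us start at the board with the ring of six reacting atoms, and write the step out in full: `O=[N+]([O-])/[CH:6]=[CH:9]/[CH:2]=[CH2:8].FC(F)[CH:3]=[O:5]>>O=[N+]([O-])[C@@H:6]1[CH:9]=[CH:2][CH2:8][O:5][C@@H:3]1C(F)F`. The step drawn here, read from left to right, is a hetero-Diels-Alder reaction of a diene with a heterodienophile. Read the left side. One molecule carries a chain of four carbons, running C6, C9, C2, C8, with double bonds at C6-C9 and C2-C8 and the nitro group on C6. In the other molecule C3 and O5 share a double bond, and the difluoromethyl group stands on C3. The ring we began with runs C6, C9, C2, C8, O5, C3 and back to C6.

Now the right side. C6-C3 forms and C8-O5 forms, so two new bonds close the ring. C6-C9, C2-C8 and C3-O5 each drop to a single bond, and C9-C2 rises to a double bond. The transition state is endo, with the difluoromethyl group as the reference.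

What we want is a height: how far does the saddle point stand above the two molecules on the left? One saddle point can be quoted as several numbers, so which number are we quoting? And how far does it move when the geometries stay and the level changes?

Let us fix the convention now: what follows is electronic energy at ωB97M-V/def2-TZVP on geometries from B3LYP-D3(BJ)/def2-SVP in the gas phase, with each barrier counted from the separated molecules, wherever nothing else is named. On that footing the calculation gives a 21.1 kcal/mol barrier at ωB97M-V/def2-TZVP//B3LYP-D3(BJ)/def2-SVP in the gas phase, in electronic energy, above the separated molecules.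

Now we keep the same structures, the saddle point and both minima, and change the method behind the energy. On the geometries optimised at B3LYP-D3(BJ)/def2-SVP, the saddle point's and those of the minima on both sides, the barrier in electronic energy above the separated molecules in the gas phase comes to 14.2 kcal/mol at B3LYP-D3(BJ)/def2-SVP, 14.3 kcal/mol at B3LYP-D3(BJ)/6-31G(d), 18.8 kcal/mol at M06-2X/6-311+G(d,p), 20.8 kcal/mol at M06-2X/def2-TZVP and 21.1 kcal/mol at ωB97M-V/def2-TZVP.

Each of these can be held against the value at the geometries' own level, and we take them one at a time. Going from B3LYP-D3(BJ)/def2-SVP to B3LYP-D3(BJ)/6-31G(d)//B3LYP-D3(BJ)/def2-SVP, in electronic energy in the gas phase, moves the barrier, counted from the separated molecules, by 0.1 kcal/mol: the two values count as about the same. We move along the row: going from B3LYP-D3(BJ)/def2-SVP to M06-2X/6-311+G(d,p)//B3LYP-D3(BJ)/def2-SVP, in electronic energy in the gas phase, raises the barrier, counted from the separated molecules, by 4.6 kcal/mol. Next on the board, going from B3LYP-D3(BJ)/def2-SVP to M06-2X/def2-TZVP//B3LYP-D3(BJ)/def2-SVP, in electronic energy in the gas phase, raises the barrier, counted from the separated molecules, by 6.6 kcal/mol.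

Where does the step lead, once the ring of `O=[N+]([O-])[C@@H]1C=CCO[C@@H]1C(F)F` is closed? The step has a -22.8 kcal/mol reaction energy at B3LYP-D3(BJ)/def2-SVP in the gas phase, in electronic energy, between the minima at the two ends of the path. It also has a -25.2 kcal/mol reaction energy at ωB97M-V/def2-TZVP//B3LYP-D3(BJ)/def2-SVP in the gas phase, in electronic energy, between the minima at the two ends of the path.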